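`FC(F)(F)[C:4]#[N+:5][O-:7].O=C/[CH:2]=[CH:1]/C(F)(F)F`

Two new bonds have to be made to turn these two molecules into one five-membered ring: one at C4 and one at O7. In the same step C1-C2 drops to a single bond. C4-N5 is drawn as a triple bond in the starting material and as a double bond in the ring. No atom leaves; everything in the two starting molecules ends up in the product.

The two partners are the nitrile oxide `[O-:7][N+:5]#[C:4]C(F)(F)F` and the aldehyde `O=C/[CH:2]=[CH:1]/C(F)(F)F`. In the nitrile oxide, C4 carries a trifluoromethyl group and O7 sits on N5 with a formal negative charge. In the aldehyde, the double bond joins C2, which carries the formyl group, to C1, which carries a trifluoromethyl group. Each partner offers two reacting ends, and there are two ways to pair them.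

On one path C4-C1 forms and O7-C2 forms, and the formyl-bearing carbon ends up on the ring oxygen: `FC(F)(F)[C:4]#[N+:5][O-:7].O=C/[CH:2]=[CH:1]/C(F)(F)F>>O=C[C@H:2]1[O:7][N:5]=[C:4](C(F)(F)F)[C@@H:1]1C(F)(F)F`. On the other path C4-C2 forms and O7-C1 forms, and the formyl-bearing carbon ends up on the ring carbon: `FC(F)(F)[C:4]#[N+:5][O-:7].O=C/[CH:2]=[CH:1]/C(F)(F)F>>O=C[C@@H:2]1[C:4](C(F)(F)F)=[N:5][O:7][C@H:1]1C(F)(F)F`. The two products have the same ring atoms and the same groups, and differ in which ring carbon holds which group. For anyone who wants one of these rings, the questions are plain. How far apart are the reacting atoms at each transition state? How high is each barrier, and which path has the lower one? Do the two products differ in energy?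

In both paths the reacting atoms form a ring of five atoms at the transition state, and the formyl C=O is s-cis to the reacting C1-C2 double bond. Distances are one measure of each new bond, bond orders the other, and bond orders are Wiberg bond orders in the IAO basis, at B3LYP-D3(BJ)/def2-SVP.

Start with the formyl-bearing carbon at oxygen path. The optimised structure has 2.18 Å for C4-C1 and 2.41 Å for O7-C2 at the transition state of the formyl-bearing carbon at oxygen path. How much of the bonding is in place at that point? C4-C1 has made 31% of its change in bond order, and O7-C2 has made 20% of its change in bond order.

Now swap the pairing at the aldehyde and look at the formyl-bearing carbon at carbon path. Here the optimised structure has 2.23 Å for C4-C2 and 2.27 Å for O7-C1 at the transition state of the formyl-bearing carbon at carbon path. For this pair of bonds, C4-C2 has made 28% of its change in bond order, and O7-C1 has made 25% of its change in bond order.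

Next come the heights of the two barriers, the numbers anyone planning this reaction wants to see. Energies are given in electronic energy at ωB97M-V/def2-TZVP//B3LYP-D3(BJ)/def2-SVP in the gas phase, unless something else is named, and a barrier is counted from the separated molecules. In the calculation, going from the formyl-bearing carbon at carbon path to the formyl-bearing carbon at oxygen path lowers the barrier in electronic energy above the separated molecules at ωB97M-V/def2-TZVP//B3LYP-D3(BJ)/def2-SVP in the gas phase by 2.0 kcal/mol, from 11.6 kcal/mol to 9.6 kcal/mol. On these two barriers, the formyl-bearing carbon at oxygen path is favoured over the formyl-bearing carbon at carbon path, of the paths computed.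

Where do the two saddle points stand along their paths? The transition state is early in both paths.

And the two products, with their swapped groups? The reaction energy in electronic energy between the separate, relaxed molecules of the two sides at ωB97M-V/def2-TZVP//B3LYP-D3(BJ)/def2-SVP in the gas phase on the formyl-bearing carbon at carbon path, -52.6 kcal/mol, and that on the formyl-bearing carbon at oxygen path, -52.4 kcal/mol, are about the same.

A second pair of barriers is worth a look, from the method that supplied the geometries, and there the barrier in electronic energy above the separated molecules at B3LYP-D3(BJ)/def2-SVP in the gas phase on the formyl-bearing carbon at oxygen path, 4.0 kcal/mol, is lower than that on the formyl-bearing carbon at carbon path, 6.8 kcal/mol.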